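Which bonds have to go, and which have to be made, in `C1CC[C:6]([N+:8](=[O:1])[O-:3])([CH:4]2CCC2)CC1>>[O:1]=[N:8][OH:3].C1CC[C:6](=[C:4]2CCC2)CC1`? Drawn from left to right, C6-N8 and H4-C4 break and H4-O3 forms. C6 belongs to the six-membered ring and carries the nitro group through N8. Its neighbour C4 belongs to the four-membered ring and carries H4. O3 is an oxygen of that nitro group, and with both carbons stripped of a partner, C4-C6 rises to a double bond. The step drawn here, read from left to right, is a five-centre loss of nitrous acid from a nitroalkane.

The saddle point and the minima on both sides were optimised at B3LYP-D3(BJ)/def2-SVP, and every other level is a single point on those geometries. What has to be known, then, is the height of this saddle point, and whether a single value can be trusted to stand for it. Here the level is B3LYP-D3(BJ)/def2-SVP in the gas phase, energies are told in electronic energy and a barrier is measured from the reactant at its lowest located minimum, save where something else is named. On these terms the step demands a barrier of 48.2 kcal/mol at B3LYP-D3(BJ)/def2-SVP in the gas phase, in electronic energy, above the reactant at its lowest located minimum.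

Keep the functional of the geometry and change only the basis set: what then? The step now carries a barrier of 44.8 kcal/mol at B3LYP-D3(BJ)/def2-TZVP//B3LYP-D3(BJ)/def2-SVP in the gas phase, in electronic energy, above the reactant at its lowest located minimum. And a second functional on that basis set? Here the step costs a barrier of 48.6 kcal/mol at PBE0-D3(BJ)/def2-TZVP//B3LYP-D3(BJ)/def2-SVP in the gas phase, in electronic energy, above the reactant at its lowest located minimum. A third functional, still on that basis set? Its value for the step is a barrier of 53.5 kcal/mol at M06-2X/def2-TZVP//B3LYP-D3(BJ)/def2-SVP in the gas phase, in electronic energy, above the reactant at its lowest located minimum. And the third functional on another basis set? The step stands at a barrier of 53.5 kcal/mol at M06-2X/6-311+G(d,p)//B3LYP-D3(BJ)/def2-SVP in the gas phase, in electronic energy, above the reactant at its lowest located minimum.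

Now the other end of the step: what lies between the reactant and the two products? The starting level has a reaction energy of 28.1 kcal/mol at B3LYP-D3(BJ)/def2-SVP in the gas phase, in electronic energy, between the separate, relaxed molecules of the two sides. The next single point brings a reaction energy of 20.5 kcal/mol at B3LYP-D3(BJ)/def2-TZVP//B3LYP-D3(BJ)/def2-SVP in the gas phase, in electronic energy, between the separate, relaxed molecules of the two sides. The second functional brings a reaction energy of 25.9 kcal/mol at PBE0-D3(BJ)/def2-TZVP//B3LYP-D3(BJ)/def2-SVP in the gas phase, in electronic energy, between the separate, relaxed molecules of the two sides. The third functional brings a reaction energy of 23.5 kcal/mol at M06-2X/def2-TZVP//B3LYP-D3(BJ)/def2-SVP in the gas phase, in electronic energy, between the separate, relaxed molecules of the two sides, and on its other basis set a reaction energy of 25.9 kcal/mol at M06-2X/6-311+G(d,p)//B3LYP-D3(BJ)/def2-SVP in the gas phase, in electronic energy, between the separate, relaxed molecules of the two sides.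

A sceptic still wants each barrier set against the geometry's own level, in the same order. What does the basis set alone do to it? In electronic energy in the gas phase, the change from B3LYP-D3(BJ)/def2-SVP to B3LYP-D3(BJ)/def2-TZVP//B3LYP-D3(BJ)/def2-SVP lowers the barrier, counted from the reactant at its lowest located minimum, by 3.4 kcal/mol. What of the second functional? In electronic energy in the gas phase, the change from B3LYP-D3(BJ)/def2-SVP to PBE0-D3(BJ)/def2-TZVP//B3LYP-D3(BJ)/def2-SVP moves the barrier, counted from the reactant at its lowest located minimum, by 0.4 kcal/mol: the two values count as about the same. What of the third? In electronic energy in the gas phase, the change from B3LYP-D3(BJ)/def2-SVP to M06-2X/def2-TZVP//B3LYP-D3(BJ)/def2-SVP raises the barrier, counted from the reactant at its lowest located minimum, by 5.3 kcal/mol. And on its other basis set? In electronic energy in the gas phase, the change from B3LYP-D3(BJ)/def2-SVP to M06-2X/6-311+G(d,p)//B3LYP-D3(BJ)/def2-SVP raises the barrier, counted from the reactant at its lowest located minimum, by 5.3 kcal/mol.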